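`C[C:9]#[N+:3][N-:2][C:6](c1ccc(C(F)(F)F)cc1)=[CH2:7]`

C9 carries a methyl group, C6 carries a phenyl ring with a trifluoromethyl group opposite its point of attachment, and C7, next to C6, is a methylene end: `C[C:9]#[N+:3][N-:2][C:6](c1ccc(C(F)(F)F)cc1)=[CH2:7]>>C[C:9]1=[N:3][N:2]=[C:6](c2ccc(C(F)(F)F)cc2)[CH2:7]1`. As drawn, from left to right, this step is a 1,5-electrocyclisation of an N-vinyl nitrile imine.

What is the molecule on the left? It is an open chain. C7 is double-bonded to C6, C6 is single-bonded to N2, N2 is single-bonded to N3, and N3 is triple-bonded to C9. Five atoms make up this stretch, from C7 at one end to C9 at the other. N2 bears a formal negative charge and N3 a formal positive charge, and the molecule as a whole is neutral.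

And the molecule on the right? It carries no formal charges, and it holds a five-membered ring. Both nitrogens stand in that ring, next to each other.

Which bonds differ between the two sides? C9-C7 forms, and this new bond closes the ring. No bond breaks. C9-N3, triple on the left, drops to a double bond. C6-C7 drops to a single bond, and N2-C6 rises to a double bond.

What surrounds the new bond on the right? C7 bears two hydrogens and is bonded to C6 and C9. C9 has as its neighbours the methyl carbon, N3 and C7. C6 has as its neighbours a carbon of the phenyl ring, N2 and C7.

All energies are electronic energies in the gas phase; one set of geometries, optimised at B3LYP-D3(BJ)/def2-SVP, serves both levels; a reaction energy is the difference between the reactant and the product, each at its lowest located minimum. This step's reaction energy is -45.6 kcal/mol at M06-2X/def2-TZVP and -51.2 kcal/mol at ωB97M-V/def2-TZVP: the reaction energy shifts by -5.6 kcal/mol. Within the class, over 133 counted steps, the shift has a median of -5.8 kcal/mol, eight of ten from -6.5 kcal/mol to -5.1 kcal/mol; among those counted, this step lies inside that span. As to a further step of the class, take 5.8 kcal/mol off its reaction energy at M06-2X/def2-TZVP to estimate the one at ωB97M-V/def2-TZVP; the margin is 0.7 kcal/mol (how far the span above reaches from its median); such a margin covers the move from one level to the other and says nothing of the error left at the second. For this step the rule yields -45.6 kcal/mol less 5.8 kcal/mol, that is -51.4 kcal/mol, against -51.2 kcal/mol at ωB97M-V/def2-TZVP; 0.2 kcal/mol apart, inside the margin.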